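Student: Which bonds change when this ring gives up sulfur dioxide, and what barrier does the calculation give for the step?

Tutor: Let us read the drawing, `CC(=O)[C:7]1=[CH:10][CH2:1][S:5](=O)(=O)[CH2:3][CH:6]=[C:4]1C>>CC(=O)/[C:7]([CH:10]=[CH2:1])=[C:4](\C)[CH:6]=[CH2:3].O=[S:5]=O`, from the sulfur outward. S5 carries two oxygens and sits between two methylene carbons, C1 and C3. C1 is bonded to the alkene carbon C10 and C3 to the alkene carbon C6, and each of these bears one hydrogen. Beyond them stand C7, with an acetyl group, and C4, with a methyl group, and a single bond joins C7 to C4. The ring as drawn has seven members.

As drawn, from left to right, this step is a cheletropic loss of sulfur dioxide from a 2,7-dihydrothiepine 1,1-dioxide to a hexa-1,3,5-triene whose middle double bond is cis along the chain. In the triene that forms, the chain runs cis through the middle double bond, so the two other groups on that bond, one of them a methyl group, stand cis to each other; whether the bond is labelled E or Z depends only on the priority ranks of its groups.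

Two bonds break, C1-S5 and C3-S5, and S5 leaves with its two oxygens as `O=S=O`. C1-C10 and C6-C3 each rise to a double bond, and C7-C4 rises to a double bond as well. C10-C7 and C4-C6 each drop to a single bond. In the triene `[CH2:3]=[CH:6]/[C:4](C)=[C:7](\[CH:10]=[CH2:1])C(C)=O`, C1 and C3 are terminal methylene ends, and C7 and C4 each bear a vinyl group.

Both barriers are electronic energies in the gas phase, counted from the reactant at its lowest located minimum, on geometries from B3LYP-D3(BJ)/def2-SVP. From B3LYP-D3(BJ)/def2-SVP to B3LYP-D3(BJ)/def2-TZVP this step's barrier goes from 23.1 kcal/mol to 28.3 kcal/mol: by +5.2 kcal/mol. In its class the 137 steps computed alike have a median move of +4.9 kcal/mol; between +4.3 kcal/mol and +5.3 kcal/mol fall eight of ten moves: this step lies inside that span. The B3LYP-D3(BJ)/def2-TZVP barrier of a next step computed alike is estimated from its B3LYP-D3(BJ)/def2-SVP barrier by adding the class's median, and 0.6 kcal/mol is the allowance: in eight of ten cases or more a counted step stayed within the allowance. The bare distance between this step's two barriers is 5.2 kcal/mol; once the median is added the distance is 0.3 kcal/mol (the sum: 28.0 kcal/mol): within the allowance. This step is one of the 137 steps counted. On the same geometries the more reliable ωB97M-V/def2-TZVP gives this step a barrier of 40.3 kcal/mol.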